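In `CC(=O)[C:4]#[N+:8][O-:5]` an acetyl group sits on C4, which is triply bonded to N8; N8 carries a formal positive charge and its neighbour O5 a formal negative one. In `CC(C)(C)[C:6]#[C:7]C` the triple bond C7-C6 has a methyl group on C7 and a tert-butyl group on C6. Joining these two molecules gives `CC(=O)[c:4]1[n:8][o:5][c:6](C(C)(C)C)[c:7]1C`.

The step drawn here, read from left to right, is a 1,3-dipolar cycloaddition of a nitrile oxide to an alkyne.

Two bonds form: C4-C7 and O5-C6. Of the two possible pairings, the one drawn joins C4 to the carbon with the methyl group and O5 to the carbon with the tert-butyl group. The product is a five-membered ring that holds C4, N8, O5, C6 and C7. C4-N8 and C7-C6, both drawn triple in the reactants, are ring bonds in the product, and N8-O5 stays in the ring as the link between nitrogen and oxygen. Every ring carbon of the product bears a group: acetyl on C4, methyl on C7 and tert-butyl on C6. N8 and O5 bear none.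

The drawing leaves open the energy profile and the timing of C4-C7 and O5-C6. What follows is electronic energy at B3LYP-D3(BJ)/def2-SVP in the gas phase wherever nothing else is named, with each barrier counted from the complex of the two partners. Throughout, the bond orders are of Wiberg's kind, in the IAO basis and the charges are IAO charges.

Where does the transition state lie on the path? The transition state comes at 19% of the stretch of the path in which the bonds change. The pairs to watch are C4 with C7 and O5 with C6: 19% into the stretch of the path in which the bonds change, the electronic energy at B3LYP-D3(BJ)/def2-SVP in the gas phase stands at 17.0 kcal/mol above the complex of the two partners; C4-C7 is 2.28 Å long (bond order 0.24), O5-C6 is 2.51 Å long (0.14).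

How high is the barrier? The calculation gives a 17.0 kcal/mol barrier in electronic energy above the complex of the two partners at B3LYP-D3(BJ)/def2-SVP in the gas phase. Beside it stands a 19.9 kcal/mol barrier in electronic energy above the complex of the two partners at ωB97M-V/def2-TZVP//B3LYP-D3(BJ)/def2-SVP in the gas phase.

How far have the bond changes come at the transition state as a whole? Judged by how far the bond changes have come at the transition state, 17% on average (under 40% early, over 60% late), the transition state is early; the per cent of the stretch says where it lies on the way, which is another measure.

Do C4-C7 and O5-C6 change together or one after the other? Along the path O5-C6 lags behind C4-C7. In numbers, C4-C7 reaches half of its change at 41% of the stretch of the path in which the bonds change, and O5-C6 reaches half of its change at 59% of that stretch. The path has a single stage.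

The two new bonds, C4-C7 and O5-C6, can now be read once again: 98% into the stretch of the path in which the bonds change, the electronic energy at B3LYP-D3(BJ)/def2-SVP in the gas phase stands at 59.7 kcal/mol below the complex of the two partners; C4-C7 is 1.48 Å long (bond order 1.15), O5-C6 is 1.48 Å long (1.01). At 98% of that stretch the path is not yet at its end: the energy there lies 13.8 kcal/mol above the minimum at the product end of the path. The step comes with a -73.5 kcal/mol reaction energy in electronic energy between the minima at the two ends of the path at B3LYP-D3(BJ)/def2-SVP in the gas phase.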